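Both reactions start from the same six-membered ring, `O=c1[cH:2][cH:5][cH:8][c:7](C(F)(F)F)o1`, and both join it to a terminal alkyne. The ring carries a trifluoromethyl group on C7 in both reactions, and that group is the same in each. C2 is the ring carbon next to the carbonyl carbon, and C7 is bonded to the ring oxygen. In the methoxy member the alkyne is `C#COC`, and in the trifluoromethyl member it is `C#CC(F)(F)F`. The methoxy reaction, as drawn, is `O=c1o[c:7](C(F)(F)F)[cH:8][cH:5][cH:2]1.CO[C:1]#[CH:3]>>CO[C:1]1=[CH:3][C@@:7]2(C(F)(F)F)OC(=O)[C@@H:2]1[CH:5]=[CH:8]2`. Two bonds form in each reaction: C2-C1 and C7-C3.

The one change is the group on C1, and C1 is itself an atom that receives a new bond. C3, the other alkyne carbon, carries hydrogen in both. What has to be known? Does a change on C1 touch the barrier at all? Does it reach only the bond at C1, or C7-C3 as well? And where does the reaction end?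

What follows is electronic energy at ωB97M-V/def2-TZVP on geometries from B3LYP-D3(BJ)/def2-SVP in the gas phase wherever nothing else is named, with each barrier counted from the separated molecules. The calculation arrives at a barrier of 20.7 kcal/mol in electronic energy above the separated molecules at ωB97M-V/def2-TZVP//B3LYP-D3(BJ)/def2-SVP in the gas phase for the methoxy member. The other reaction comes to a barrier of 19.7 kcal/mol in electronic energy above the separated molecules at ωB97M-V/def2-TZVP//B3LYP-D3(BJ)/def2-SVP in the gas phase for the trifluoromethyl member. Set side by side, the barrier in electronic energy above the separated molecules at ωB97M-V/def2-TZVP//B3LYP-D3(BJ)/def2-SVP in the gas phase of the methoxy member lies 1.1 kcal/mol above that of the trifluoromethyl member.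

A barrier alone leaves the structure of the saddle point open, so each new bond needs its own look. Start at the changed atom: how long is C2-C1? C2-C1 at the transition state of the trifluoromethyl member, 2.27 Å, is shorter than that bond at the transition state of the methoxy member, 2.36 Å. Does the bond at the other alkyne carbon differ too? C7-C3 at the transition state of the methoxy member, 2.17 Å, is shorter than that bond at the transition state of the trifluoromethyl member, 2.24 Å. And how do the two bonds stand against each other inside one member? C2-C1 at the transition state of the trifluoromethyl member, 2.27 Å, and C7-C3, 2.24 Å, are about the same. C7-C3 at the transition state of the methoxy member, 2.17 Å, is shorter than C2-C1, 2.36 Å.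

Lengths are one measure, and bond orders are another. Bond orders are Wiberg bond orders in the IAO basis, at B3LYP-D3(BJ)/def2-SVP. How far have the new bonds come by that measure? The mean share of their change in bond order that the two forming bonds have made at the transition state of the trifluoromethyl member, 31%, and that at the transition state of the methoxy member, 30%, are about the same. Where on the path does that place the saddle point? The transition state is early in both members. How evenly do the two bonds change? The synchronicity at the transition state of the trifluoromethyl member, 0.97, is larger than that at the transition state of the methoxy member, 0.84. Has one bond come further than the other in the trifluoromethyl case? At the transition state of the trifluoromethyl member, C7-C3 and C2-C1 are about equally far along.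

Where does the reaction end? The reaction energy in electronic energy between the separate, relaxed molecules of the two sides at ωB97M-V/def2-TZVP//B3LYP-D3(BJ)/def2-SVP in the gas phase for the trifluoromethyl member, -47.4 kcal/mol, is higher than that for the methoxy member, -53.2 kcal/mol.

One question remains: how far does the difference in barrier hang on the method? The barrier in electronic energy above the separated molecules at B3LYP-D3(BJ)/def2-SVP in the gas phase for the methoxy member, 16.8 kcal/mol, is higher than that for the trifluoromethyl member, 15.1 kcal/mol.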